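How does the four-membered ring in `O=[C:5]1[CH2:4][C@@:7](c2ccccc2)(c2ccc(F)cc2)[O:8]1>>O=[C:5]=[O:8].Fc1ccc([C:7](c2ccccc2)=[CH2:4])cc1` come apart, and how high is the barrier to that?

Let us take the bonds one by one. Two bonds have to break, C4-C5 and C7-O8, and both are ring bonds. Two other bonds stay in place and change their order: C4-C7 rises to a double bond, and O8-C5 rises to a double bond. No bond forms between atoms that are apart in the reactant.

Now look at the reactant, `O=[C:5]1[CH2:4][C@@:7](c2ccccc2)(c2ccc(F)cc2)[O:8]1`, atom by atom. It holds one four-membered ring. Walking round that ring, you meet the carbonyl carbon C5, the methylene carbon C4, the quaternary carbon C7 and the ring oxygen O8, which closes back on C5. C5 carries a second oxygen outside the ring, and that carbonyl double bond stays as drawn. C7 carries a phenyl ring and a fluorophenyl ring, and neither ring appears among the bonds that change. C7 is a stereocentre as drawn, with four different groups on it.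

Going round the ring, the four bonds alternate: C4-C5 breaks, C4-C7 gains double-bond character, C7-O8 breaks, and O8-C5 gains double-bond character. Every ring bond is therefore involved. Cutting the two breaking bonds splits the ring into two fragments of two ring atoms each. C5 keeps O8 and its carbonyl oxygen, and that fragment is carbon dioxide, `O=C=O`, with two carbon-oxygen double bonds. C4 stays on C7, and that fragment is the alkene `[CH2:4]=[C:7](c1ccccc1)c1ccc(F)cc1`. Its C7 carries three groups: the two aryl rings and the double-bonded C4. The two hydrogens on C4 stay there, and C4 is the methylene end of the alkene.

That leaves the height of the barrier for this one step.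

Each number in a solvent rests on single points at the gas-phase geometries, in electronic energy at B3LYP-D3(BJ)/def2-SVP, and is set against the gas phase; the barrier is counted from the minimum at the reactant end of the path; up to 0.5 kcal/mol counts as about the same.

For this step the calculation gives a barrier of 26.6 kcal/mol in the gas phase.

For acetonitrile, the conductor-like model lowers the barrier by 7.2 kcal/mol; SMD lowers it by 5.8 kcal/mol.

For toluene, the conductor-like model lowers the barrier by 3.7 kcal/mol; SMD lowers it by 2.9 kcal/mol.

In the conductor-like model the barrier comes out 3.5 kcal/mol lower in acetonitrile than in toluene.

The charges are IAO charges.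

The labelled atoms are the ring atoms C4, C5, C7 and O8 as drawn, and at them C4-C5 and C7-O8 break and C4-C7 and O8-C5 rise to double bonds.

At the transition state the labelled atoms bear 0.21 e more charge, signs aside, than at the reactant end of the path.

In every 100 steps computed alike whose labelled atoms bear over 0.10 e more charge, signs aside, at the transition state, acetonitrile in the conductor-like model lowers the barrier in 64, raises it in 16 and leaves it about the same in 20: this step belongs to the 64 with the lower barrier; in SMD acetonitrile lowers this step's barrier. This step's gas-phase barrier is better taken from ωB97M-V/def2-TZVP, which on the same geometries gives 34.0 kcal/mol.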